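`N#C[CH2:5][CH2:3][CH2:7][OH:1]`

A cyano group sits on C5 and a hydroxyl group, O1 with H1, sits on C7; C3 lies between these two carbons. The reaction as drawn is `N#C[CH2:5][CH2:3][CH2:7][OH:1]>>N#C[CH:5]=[CH2:3].[H][H].[O:1]=[CH2:7]`. What changes in this step is this: a hydrogen-hydrogen bond forms, a carbon-carbon bond breaks, a carbon-hydrogen bond breaks, a hydrogen-oxygen bond breaks, a carbon-carbon single bond becomes a double bond and a carbon-oxygen single bond becomes a double bond; the class of this step holds steps that start from one molecule, taken from two public data sets and computed anew, that share one pattern of such changes with it. For the class it counts which bonds change and which of them share an atom, nothing else in the molecule; no member has more than 8 non-hydrogen atoms.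

What is the starting molecule? It is one open chain with no ring and no formal charge: three methylene carbons in a row, with the cyano group at one end and the hydroxyl group at the other. C5 bears H5 and a second hydrogen, and C3 and C7 each bear two hydrogens.

Which bonds are lost? Three of them: C5-H5 on the carbon that bears the cyano group, O1-H1 in the hydroxyl group, and C7-C3 in the carbon backbone.

Where do the two freed hydrogens go? H1-H5 forms as the one new bond, giving `[H][H]`.

What becomes of the carbon chain? It parts into two fragments. C3-C5 rises to a double bond in `[CH2:3]=[CH:5]C#N`, where C5 now bears the cyano group and one hydrogen and C3 is a methylene end. O1-C7 rises to a double bond in `[CH2:7]=[O:1]`, where O1 now bears no hydrogen.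

What do the reacting atoms form on the way? At the saddle point they form a ring of six atoms: H1, O1, C7, C3, C5 and H5.

Both barriers are electronic energies in the gas phase, counted from the minimum at the reactant end of the path, on geometries from B3LYP-D3(BJ)/def2-SVP. This step's barrier is 86.2 kcal/mol at B3LYP-D3(BJ)/def2-SVP and 96.5 kcal/mol at ωB97M-V/def2-TZVP: it moves by +10.3 kcal/mol. Eight of ten of the 42 steps of its class computed alike show a move between +7.9 kcal/mol and +10.5 kcal/mol, with a median of +9.6 kcal/mol: this step lies inside that span. What to allow for on a next step of this class computed alike: 1.7 kcal/mol around the barrier at B3LYP-D3(BJ)/def2-SVP with the class's median added, as in eight of ten or more of these steps. Left as it stands, this step's 86.2 kcal/mol at B3LYP-D3(BJ)/def2-SVP lies 10.3 kcal/mol from its barrier at ωB97M-V/def2-TZVP; once the median is added the distance is 0.7 kcal/mol (the sum: 95.8 kcal/mol): within the allowance. The 42 steps counted include this step.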